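Two molecules meet here: `CS(=O)(=O)[N:3]=[N+:4]=[N-:7].c1cc(C[C:6]#[CH:1])co1>>CS(=O)(=O)[n:3]1[n:4][n:7][cH:1][c:6]1Cc1ccoc1`. In the azide, N3 carries the methylsulfonyl group, N4 is the middle nitrogen of the chain and N7 is its terminal nitrogen. In the alkyne, C1 carries a hydrogen, and C6 carries a methylene group that leads to the furan ring.

Which atoms join up? In the drawn product N3-C6 forms and N7-C1 forms, so N3, N4, N7, C1 and C6 close a ring. The sulfonyl group stays on N3, and the methylene group stays on C6, right beside it. The step drawn here, read from left to right, is a 1,3-dipolar cycloaddition of an azide to an alkyne.

The saddle point of this step and the minima on both sides were optimised at B3LYP-D3(BJ)/def2-SVP. How high does the barrier stand there, and what reaction energy goes with it? Unless something else is named, barriers are counted from the separated molecules and given in electronic energy, in the gas phase, at B3LYP-D3(BJ)/def2-SVP. The calculation gives a barrier of 7.3 kcal/mol above the separated molecules, in electronic energy at B3LYP-D3(BJ)/def2-SVP in the gas phase. Beside that barrier stands a -71.9 kcal/mol reaction energy between the separate, relaxed molecules of the two sides, in electronic energy at B3LYP-D3(BJ)/def2-SVP in the gas phase.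

Every other level here is a single point on those structures. What number does each one put on this saddle point, and how far does it lie from the value just given? The dispersion term is the place to begin: what is left when it is taken away? That single point has a barrier of 17.1 kcal/mol above the separated molecules, in electronic energy at B3LYP/def2-SVP//B3LYP-D3(BJ)/def2-SVP in the gas phase. It comes with a -61.6 kcal/mol reaction energy between the separate, relaxed molecules of the two sides, in electronic energy at B3LYP/def2-SVP//B3LYP-D3(BJ)/def2-SVP in the gas phase. At B3LYP-D3(BJ)/def2-SVP, in electronic energy, the D3(BJ) dispersion term lowers the barrier, counted from the separated molecules, by 9.8 kcal/mol.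

What happens when the basis set is exchanged? The next single point has a barrier of 16.0 kcal/mol above the separated molecules, in electronic energy at B3LYP/6-31G(d)//B3LYP-D3(BJ)/def2-SVP in the gas phase. Alongside it comes a -62.3 kcal/mol reaction energy between the separate, relaxed molecules of the two sides, in electronic energy at B3LYP/6-31G(d)//B3LYP-D3(BJ)/def2-SVP in the gas phase. In electronic energy in the gas phase, the change from B3LYP-D3(BJ)/def2-SVP to B3LYP/6-31G(d)//B3LYP-D3(BJ)/def2-SVP raises the barrier, counted from the separated molecules, by 8.7 kcal/mol.

Now a different functional, with two basis sets. What do those two single points say? The first carries a barrier of 13.5 kcal/mol above the separated molecules, in electronic energy at M06-2X/6-311+G(d,p)//B3LYP-D3(BJ)/def2-SVP in the gas phase. With it goes a -70.4 kcal/mol reaction energy between the separate, relaxed molecules of the two sides, in electronic energy at M06-2X/6-311+G(d,p)//B3LYP-D3(BJ)/def2-SVP in the gas phase. In electronic energy in the gas phase, the change from B3LYP-D3(BJ)/def2-SVP to M06-2X/6-311+G(d,p)//B3LYP-D3(BJ)/def2-SVP raises the barrier, counted from the separated molecules, by 6.2 kcal/mol. The second carries a barrier of 17.9 kcal/mol above the separated molecules, in electronic energy at M06-2X/def2-TZVP//B3LYP-D3(BJ)/def2-SVP in the gas phase. With that one goes a -65.3 kcal/mol reaction energy between the separate, relaxed molecules of the two sides, in electronic energy at M06-2X/def2-TZVP//B3LYP-D3(BJ)/def2-SVP in the gas phase. In electronic energy in the gas phase, the change from B3LYP-D3(BJ)/def2-SVP to M06-2X/def2-TZVP//B3LYP-D3(BJ)/def2-SVP raises the barrier, counted from the separated molecules, by 10.6 kcal/mol.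

A third functional remains, and it brings the dispersion term back. Where does this single point put the saddle point? It has a barrier of 7.8 kcal/mol above the separated molecules, in electronic energy at PBE0-D3(BJ)/def2-SVP//B3LYP-D3(BJ)/def2-SVP in the gas phase. The two sides of the step are then set apart by a -80.5 kcal/mol reaction energy between the separate, relaxed molecules of the two sides, in electronic energy at PBE0-D3(BJ)/def2-SVP//B3LYP-D3(BJ)/def2-SVP in the gas phase. In electronic energy in the gas phase, the change from B3LYP-D3(BJ)/def2-SVP to PBE0-D3(BJ)/def2-SVP//B3LYP-D3(BJ)/def2-SVP moves the barrier, counted from the separated molecules, by 0.5 kcal/mol: the two values count as about the same.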